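I start with the drawing: `CC[C@@H:4](C(=O)OC)[CH2:7][O:9][C:8](C)=[O:3]>>CC[C:4](C(=O)OC)=[CH2:7].C[C:8](=[O:9])[OH:3]`. C4 carries an ethyl group, a methyl ester group and H4. Its neighbour C7 is a methylene carbon. C7 holds O9, and O9 belongs to an acetate group. C8 is the acetate carbon, and O3 is its carbonyl oxygen. One bond forms: H4-O3. Two bonds break: H4-C4 and C7-O9. C4-C7 rises to a double bond. O9-C8 rises to a double bond as well. C8-O3 drops to a single bond. The products are `[CH2:7]=[C:4](CC)C(=O)OC` and `C[C:8](=[O:9])[OH:3]`. At the transition state the reacting atoms C4, H4, O3, C8, O9 and C7 form a ring of six atoms. I commit to that picture.

The step drawn here, read from left to right, is an ester pyrolysis (syn elimination of an acid from a carboxylic or carbonic ester).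

Now the expectations from these structures. The forecaster reasoned that a single transition state with no intermediate would carry the step. The path should run in one stage. The forecaster argued that the ester group on C4 should acidify H4 and should stabilise negative character at C4. It thought that breaking C7-O9 would put positive character on C7, and that C4 would support this poorly. The forecaster concluded that the hydrogen motion should be the earlier change. H4-C4 was expected to change before H4-O3. The forecaster thought that the conjugated alkene should lower the product energy and with it the barrier. The transition state should sit near the middle of the path.

I need a scale for energies now. Unless something else is named, an energy here is an electronic energy at B3LYP-D3(BJ)/def2-SVP in the gas phase and a barrier is counted from the minimum at the reactant end of the path. I need a measure for bonds too. Bond orders are Wiberg bond orders in the IAO basis.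

I look at H4-O3, H4-C4 and C7-O9: once 1% of the stretch of the path in which the bonds change lies behind, the electronic energy at B3LYP-D3(BJ)/def2-SVP in the gas phase has come to 11.5 kcal/mol above the minimum at the reactant end of the path; H4-O3 measures 1.89 Å (bond order 0.04), H4-C4 measures 1.10 Å (0.84), C7-O9 measures 1.45 Å (0.91). I read these three bonds again: once 50% of that stretch lies behind, the energy has come to 21.6 kcal/mol; H4-O3 measures 1.63 Å (bond order 0.10), H4-C4 measures 1.10 Å (0.76), C7-O9 measures 1.53 Å (0.87).

Where does the transition state lie? The transition state lies at 70% of the stretch of the path in which the bonds change. The blind forecast that the transition state would be central holds: the three forming and breaking bonds have made 56% of their change in bond order at the transition state, on average: by that measure (under 40% early, over 60% late) it is central; where it lies on the way, in per cent of the stretch, is another measure.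

How high is the climb? The calculation has a barrier of 44.3 kcal/mol above the minimum at the reactant end of the path, in electronic energy at ωB97M-V/def2-TZVP//B3LYP-D3(BJ)/def2-SVP in the gas phase. Beside it stands a barrier of 40.6 kcal/mol above the minimum at the reactant end of the path, in electronic energy at B3LYP-D3(BJ)/def2-SVP in the gas phase. The blind forecast of 44.0 kcal/mol for the barrier in electronic energy above the minimum at the reactant end of the path at B3LYP-D3(BJ)/def2-SVP in the gas phase turned out 3.4 kcal/mol too high.

Do H4-C4 and C7-O9 change as a pair? Along the path H4-C4 and C7-O9 change together. The blind forecast that the path would run in one stage holds: along the path the bonds change in one stage. As for the two bonds at H4: the forecast that H4-C4 would change before H4-O3 along the path stays open: the calculation does not settle it.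

Last, the point at 50% of the stretch of the path in which the bonds change is not the path's end: its energy stands 15.6 kcal/mol above the minimum at the product end of the path. The calculation gives a reaction energy of 6.0 kcal/mol between the minima at the two ends of the path, in electronic energy at B3LYP-D3(BJ)/def2-SVP in the gas phase.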